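In `C[C:7](=O)[O:5]/[C:6](C)=[N:4]/c1cc(F)cc(F)c1>>C[C:7](=O)[N:4](c1cc(F)cc(F)c1)[C:6](C)=[O:5]`, N4-C7 has to be made and O5-C7 has to be broken. As drawn, from left to right, this step is a Mumm rearrangement.

What is the molecule on the left? It is an open-chain isoimide. O5 bridges two carbons: C6, the carbon of the double bond to N4, and C7, the carbonyl carbon of an acetyl group. N4 is an imine nitrogen, and its substituent is a phenyl ring with two fluorines, both meta to N4.

What is the molecule on the right? It is an imide, an isomer of the left side. N4 is a tertiary nitrogen that bears two acetyl groups, one with C7 as its carbonyl carbon and one with C6, and it keeps the difluorophenyl ring as its third substituent.

What becomes of O5 and N4? O5 has two bonds to carbon on the left, and on the right it is a terminal carbonyl oxygen on C6. N4 has two neighbours on the left and three on the right.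

What happens between C6 and its two heteroatoms? C6-O5 rises to a double bond, and C6-N4 drops to a single bond.

What sits at the reacting carbons? C6 carries a methyl group, and C7 carries a methyl group and a carbonyl oxygen. Neither side has a formal charge.

Everything here is at B3LYP-D3(BJ)/def2-SVP in the gas phase, the geometries and harmonic frequencies too; throughout this class one molecule becomes another; for both reaction energies the reactant side's energy is taken off the product side's: a difference between the reactant and the product, each at its lowest located minimum; each species counts as an ideal gas at 1 atm, 298.15 K.

This step's reaction energy is -13.1 kcal/mol in electronic energy and -11.4 kcal/mol in free energy: a correction of +1.7 kcal/mol.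

The number of molecules stays the same, so translation and nearly all rotation carry over: the entropy term alone comes to +1.4 kcal/mol; zero-point energy and thermal enthalpy make up the other +0.3 kcal/mol of the correction.

Taking every class together, over 14,077 computed steps in which one molecule becomes another, none larger than 26 non-hydrogen atoms, the median correction is 0.0 kcal/mol, four in five from -1.7 kcal/mol to +2.8 kcal/mol; for any such step of a class not counted here the electronic reaction energy stands as the estimate; margin 2.8 kcal/mol.

+1.7 kcal/mol is the median correction of 147 counted steps of this one class; four in five of them lie from +1.0 kcal/mol to +2.3 kcal/mol; this step's own correction lies inside that range.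

The class's rule gives a further step's reaction energy in free energy as its electronic reaction energy plus 1.7 kcal/mol, give or take 0.7 kcal/mol, that range's farthest reach from its median; both margins are on the correction between the two kinds of energy, neither on the level's own error.

Worked on this step, the rule by the count of molecules keeps -13.1 kcal/mol; computed: -11.4 kcal/mol; 1.7 kcal/mol apart, inside the count's margin of 2.8 kcal/mol.

With the class's median, -13.1 kcal/mol plus 1.7 kcal/mol, the estimate for this step, -11.4 kcal/mol, meets the computed value to the tenth; here the class's rule comes nearer.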